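In `CC(=O)[C:7]#[N+:1][O-:3].CS/[CH:2]=[CH:8]/C>>CS[C@H:2]1[O:3][N:1]=[C:7](C(C)=O)[C@@H:8]1C` the bonds that have to be made are C7-C8 and O3-C2, and C7-N1 and C8-C2 are the multiple bonds that give way to them. As drawn, from left to right, this step is a 1,3-dipolar cycloaddition of a nitrile oxide to an alkene. One reactant is the nitrile oxide `CC(=O)[C:7]#[N+:1][O-:3]`. Its three-atom chain runs from C7 through N1 to O3, with C7 triply bonded to N1 and N1 singly bonded to O3; N1 carries a formal positive charge and O3 a formal negative charge. C7 bears an acetyl group, attached through its carbonyl carbon, and N1 and O3 bear nothing further. The other reactant, `C/[CH:8]=[CH:2]/SC`, is an alkene drawn trans, with its double bond between C2 and C8. C2 carries one hydrogen and a methylthio group, attached through sulfur; C8 carries one hydrogen and a methyl group. The two ends of the chain meet the two alkene carbons in a definite way: C7 bonds to C8, the carbon with the methyl group, and O3 bonds to C2, the carbon with the sulfur substituent. C7-N1 drops to a double bond and C8-C2 drops to a single bond, while N1-O3 is drawn single on both sides. The formal charges on N1 and O3 are absent from the product. That product holds a new five-membered ring of C2, O3, N1, C7 and C8, in which C2 bears hydrogen and the methylthio group, C8 bears hydrogen and the methyl group, and C7 keeps the acetyl group; C2 and C8 are drawn as stereocentres. Geometries from B3LYP-D3(BJ)/def2-SVP; on them electronic energies in the gas phase, barriers from the complex of the two partners. From the separated molecules this step's barrier at B3LYP-D3(BJ)/def2-SVP reads 1.6 kcal/mol; they first bind to a complex 10.3 kcal/mol below them, and from that complex the barriers here are counted. Keep basis-set superposition in mind: with a double-zeta basis, partners that sit close use each other's basis functions, so the complex and the saddle point both come out a few kcal/mol too low relative to the separated molecules. From B3LYP-D3(BJ)/def2-SVP to ωB97M-V/def2-TZVP this step's barrier goes from 11.9 kcal/mol to 14.7 kcal/mol: by +2.8 kcal/mol. The class's own record, 1,474 steps computed alike: a median move of +2.7 kcal/mol, eight of ten from +1.7 kcal/mol to +3.5 kcal/mol: this step lies inside that span. What to allow for on a next step of this class computed alike: 1.0 kcal/mol around the barrier at B3LYP-D3(BJ)/def2-SVP with the class's median added, as in eight of ten or more of these steps. This step's own sum, 14.6 kcal/mol, misses its barrier at ωB97M-V/def2-TZVP by 0.1 kcal/mol: within the allowance; taken as it is, the barrier at B3LYP-D3(BJ)/def2-SVP misses that at ωB97M-V/def2-TZVP by 2.8 kcal/mol; this step is one of the 1,474 steps counted.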